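How high is the barrier for this step, and how much does that number change from one level of theory to another?

Let us take it slowly and begin with the drawn structures. In `[CH2:9]=[CH:2][NH:1]N`, C2 and C9 are joined by a double bond, and C2 carries N1, which bears H1 and an amino group. In `[CH2:3]=[N:5]O`, C3 and N5 are joined by a double bond; C3 is a methylene end, and N5 carries a hydroxyl group. Now look at the product, `[CH3:3][N:5](O)[CH2:9]/[CH:2]=[N:1]\N`. The new bond C9-N5 links the two molecules, and H1 has passed from N1 to C3, so N1-H1 breaks and C3-H1 forms. That makes two bonds formed and one broken. C2-N1 rises to a double bond, while C9-C2 and C3-N5 each drop to a single bond. At the saddle point, the reacting atoms N1, C2, C9, N5, C3 and H1 form a ring of six atoms.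

Two questions are open. How much energy does this saddle point lie above the two separated molecules? And how far does that number differ from level to level?

The saddle point and the minima on both sides were optimised at B3LYP-D3(BJ)/def2-SVP, and each other level here is a single point on those geometries. The level is B3LYP-D3(BJ)/def2-SVP in the gas phase and the energies are given in electronic energy, unless something else is named; a barrier is counted from the separated molecules. For the geometry's own level, the calculation gives a barrier in electronic energy above the separated molecules at B3LYP-D3(BJ)/def2-SVP in the gas phase that comes to 36.4 kcal/mol.

Now take the dispersion term away, and look at B3LYP/def2-SVP. This calculation yields a barrier in electronic energy above the separated molecules at B3LYP/def2-SVP//B3LYP-D3(BJ)/def2-SVP in the gas phase that comes to 42.3 kcal/mol. At B3LYP-D3(BJ)/def2-SVP, in electronic energy, the D3(BJ) dispersion term lowers the barrier, counted from the separated molecules, by 5.8 kcal/mol.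

The next level changes both the functional and the basis set. On the same structures, the computed value is a barrier in electronic energy above the separated molecules at M06-2X/def2-TZVP//B3LYP-D3(BJ)/def2-SVP in the gas phase that comes to 48.6 kcal/mol. In electronic energy in the gas phase, the change from B3LYP-D3(BJ)/def2-SVP to M06-2X/def2-TZVP//B3LYP-D3(BJ)/def2-SVP raises the barrier, counted from the separated molecules, by 12.2 kcal/mol.

One level remains, again as a single point. Here we arrive at a barrier in electronic energy above the separated molecules at ωB97M-V/def2-TZVP//B3LYP-D3(BJ)/def2-SVP in the gas phase that comes to 49.4 kcal/mol. In electronic energy in the gas phase, the change from B3LYP-D3(BJ)/def2-SVP to ωB97M-V/def2-TZVP//B3LYP-D3(BJ)/def2-SVP raises the barrier, counted from the separated molecules, by 13.0 kcal/mol.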